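Exam question: how high is the barrier of the step `COC[C@@]1(C)C[C@@H:6]2[C:5](=O)[O:1][C@H:4]1[CH:2]=[CH:7]2>>O=[C:5]=[O:1].COC[C@@]1(C)C[CH:6]=[CH:7][CH:2]=[CH:4]1`, and what is its reaction energy, at each of the three levels of theory applied to it?

Answer: two bonds have to break, C6-C5 and C4-O1, and no pair of atoms without a bond in the reactant gains one. C6 and C4 are the two bridgehead carbons of the bicycle, joined by a bridge of two atoms: C5, which carries the carbonyl oxygen, is bonded to C6, and O1 is bonded to C4. C5 and O1 leave with that carbonyl oxygen as carbon dioxide, in which O1-C5 rises to a double bond. The six-membered carbon ring stays behind. In it C7-C2 drops to a single bond, while C6-C7 and C2-C4 each rise to a double bond. The product ring has two conjugated double bonds and keeps the methyl and methoxymethyl groups on its quaternary carbon.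

The step drawn here, read from left to right, is a retro-Diels-Alder loss of carbon dioxide from the bicyclic adduct of a 2-pyrone and an alkene.

The saddle point and the minima on both sides were optimised at B3LYP-D3(BJ)/def2-SVP. How high does the saddle point stand above the reactant, and what separates the two sides in energy? The same two questions stand open for two other levels, each taken as a single point on those optimised structures.

The setting, unless another is named: electronic energy, B3LYP-D3(BJ)/def2-SVP, the gas phase; a barrier is measured from the reactant at its lowest located minimum. The calculation yields a 32.6 kcal/mol barrier above the reactant at its lowest located minimum, in electronic energy at B3LYP-D3(BJ)/def2-SVP in the gas phase. Beside that barrier stands a reaction energy between the separate, relaxed molecules of the two sides, in electronic energy at B3LYP-D3(BJ)/def2-SVP in the gas phase that comes to -2.8 kcal/mol.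

The single points begin with M06-2X/def2-TZVP. This level yields a 39.9 kcal/mol barrier above the reactant at its lowest located minimum, in electronic energy at M06-2X/def2-TZVP//B3LYP-D3(BJ)/def2-SVP in the gas phase. For the two sides of the step there is a reaction energy between the separate, relaxed molecules of the two sides, in electronic energy at M06-2X/def2-TZVP//B3LYP-D3(BJ)/def2-SVP in the gas phase that comes to -2.8 kcal/mol. With B3LYP-D3(BJ)/def2-SVP as the reference, M06-2X/def2-TZVP//B3LYP-D3(BJ)/def2-SVP gives a barrier, counted from the reactant at its lowest located minimum, that is 7.3 kcal/mol higher, in electronic energy in the gas phase.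

Then comes PBE0-D3(BJ)/def2-SVP. Its single points yield a 38.1 kcal/mol barrier above the reactant at its lowest located minimum, in electronic energy at PBE0-D3(BJ)/def2-SVP//B3LYP-D3(BJ)/def2-SVP in the gas phase. For the two sides of the step there is a reaction energy between the separate, relaxed molecules of the two sides, in electronic energy at PBE0-D3(BJ)/def2-SVP//B3LYP-D3(BJ)/def2-SVP in the gas phase that comes to 4.4 kcal/mol. With B3LYP-D3(BJ)/def2-SVP as the reference, PBE0-D3(BJ)/def2-SVP//B3LYP-D3(BJ)/def2-SVP gives a barrier, counted from the reactant at its lowest located minimum, that is 5.5 kcal/mol higher, in electronic energy in the gas phase.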